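`O=[CH:6][NH:2][CH:9]1CC1`

Notes to self, groups off the drawing. The reactant is the formamide of cyclopropylamine: a formyl group sits on the nitrogen N2, and the other side of N2 carries C9, a carbon of a three-membered ring. The reaction as drawn: `O=[CH:6][NH:2][CH:9]1CC1>>C1C[C:9]1=[NH:2].O=[CH2:6]`. Its class: steps of two public data sets, computed anew, in which bonds between the same elements form, break and change their order in the same pattern.

Now the reacting atoms one at a time. C6 is the formyl carbon: it has a double bond to oxygen, one hydrogen of its own and a single bond to N2. N2 is an amide nitrogen bearing one hydrogen, bonded to C6 and to C9. C9 bears H9 and N2, and its other two bonds go to the two methylene carbons of the ring. H9 stands three bonds away from C6, along the chain through C9 and N2. The oxygen on C6, the hydrogen on N2 and the two methylene carbons are neighbours of the reacting atoms, and none of their bonds is on the list of changes.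

Two bonds break and one forms. C9-H9 breaks and C6-H9 forms, so H9 changes partner from the ring carbon to the formyl carbon. C6-N2 breaks, so the one molecule becomes two. N2-C9 rises to a double bond. At the saddle point, the reacting atoms C6, N2, C9 and H9 form a ring of four atoms.

The products are cyclopropanimine and formaldehyde. New in the first is the double bond between C9 and N2, on the intact three-membered ring; new in the second is the former H9 on C6, which now bears two hydrogens beside its oxygen.

Gas phase, electronic energies, barriers from the minimum at the reactant end of the path; the geometries come from B3LYP-D3(BJ)/def2-SVP. This step's barrier is 96.9 kcal/mol at M06-2X/def2-TZVP and 96.1 kcal/mol at ωB97M-V/def2-TZVP: it moves by -0.8 kcal/mol. In its class, 86 steps computed alike, the same change comes to -1.1 kcal/mol in the median and to between -2.0 kcal/mol and -0.3 kcal/mol in eight of ten: this step lies inside that span. A next step of this class computed alike: its barrier at M06-2X/def2-TZVP plus the class's median, give or take 0.9 kcal/mol, is what to expect at ωB97M-V/def2-TZVP: it held in eight of ten or more of these steps. For this step too the sum came within the allowance: 95.8 kcal/mol, 0.3 kcal/mol from its barrier at ωB97M-V/def2-TZVP; without the median added the miss is 0.8 kcal/mol; this step is one of the 86 steps counted.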